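`CC(C)/[CH:8]=[S+:1]/[O-:9].c1coc([CH:6]=[CH2:5])c1>>CC(C)[C@@H:8]1[S:1][O:9][C@H:6](c2ccco2)[CH2:5]1`

`CC(C)/[CH:8]=[S+:1]/[O-:9].CC(C)O[CH:6]=[CH2:5]>>CC(C)O[C@H:6]1[O:9][S:1][C@@H:8](C(C)C)[CH2:5]1`

The two reactions drawn here belong to one class: read from left to right, each is a 1,3-dipolar cycloaddition of a sulfine (a thiocarbonyl oxide) to an alkene.

Both reactions start from the same sulfine: C8 carries a hydrogen and an isopropyl group and stands doubly bonded to S1, which bears the positive formal charge and is singly bonded to O9, which bears the negative one. The partner in each is an alkene with a terminal methylene carbon, C5, and a carbon with one hydrogen and one substituent, C6. In both the 2-furyl member and the isopropoxy member, two bonds form: C8-C5 joins one end of the dipole to the methylene carbon, and O9-C6 joins the other end to the substituted carbon. C8-S1 drops to a single bond, and C5-C6 drops to a single bond. The one group that changes stands on C6, directly on a reacting atom. The 2-furyl member has a furan ring there, attached through the ring carbon next to the ring oxygen; the isopropoxy member has an isopropoxy group there, attached through its oxygen. Each product is a neutral saturated five-membered ring that runs S1, O9, C6, C5, C8 and closes back on S1, with the isopropyl group on C8 and the changed group on C6.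

Electronic energy and the gas phase apply to every barrier here; a gap is called only where it is larger than 1.0 kcal/mol; the geometries come from B3LYP-D3(BJ)/def2-SVP for both levels; both members' barriers are counted from the separated molecules. At M06-2X/def2-TZVP the calculation gives 12.8 kcal/mol for the 2-furyl member and 12.3 kcal/mol for the isopropoxy member: the two lie 0.5 kcal/mol apart, too close to call. At ωB97M-V/def2-TZVP, the 2-furyl member has a barrier of 13.9 kcal/mol and the isopropoxy member one of 12.7 kcal/mol, a gap of 1.2 kcal/mol with the isopropoxy member as the lower. Set against M06-2X/def2-TZVP, ωB97M-V/def2-TZVP moves the 2-furyl member's barrier by +1.1 kcal/mol and the isopropoxy member's by +0.4 kcal/mol; the isopropoxy member's barrier less the 2-furyl member's makes a gap of -0.5 kcal/mol before the change and of -1.2 kcal/mol after, a move of 0.7 kcal/mol. Over 481 counted pairs, made of 378 reactions of this class, a single barrier moves by a median of 0.3 kcal/mol, the gap of a pair by a median of 0.2 kcal/mol, signs left aside; eight of ten gaps stay within 0.4 kcal/mol; among the 337 pairs with a called gap at M06-2X/def2-TZVP the order is the same at ωB97M-V/def2-TZVP for 320, the other way round for none and too close to call for 17; this pair is one of those counted. Where a further pair of the class comes in, the gap at M06-2X/def2-TZVP carries over to ωB97M-V/def2-TZVP as it is, within 0.4 kcal/mol in eight cases of ten; the barriers themselves move somewhat further: 0.3 kcal/mol in the median against 0.2 kcal/mol, less than twice as far; none of these numbers says how accurate either level is. This pair's gap moves by 0.7 kcal/mol, beyond the allowance of 0.4 kcal/mol; at M06-2X/def2-TZVP the two are too close to call; at ωB97M-V/def2-TZVP the isopropoxy member has the lower barrier.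

How often such an estimate holds was counted on some computed cases of the class; for further cases it may hold less often.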